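Which number should I quote as the barrier of this step?

Let us begin with the drawing, because the answer needs a clear picture of the step: `C[C:4]#[N+:1][S-:6].C/[CH:8]=[N:5]/C>>C[C:4]1=[N:1][S:6][N:5](C)[C@H:8]1C`. On the left, C4 carries a methyl group and is drawn with a triple bond to N1, which bears the formal positive charge. N1 is joined to S6, which bears the formal negative charge. In the second partner, C8 carries a methyl group and a hydrogen, N5 carries a methyl group, and the two are joined by a double bond. Two bonds form, C4-C8 and S6-N5. C8-N5 drops to a single bond, and C4-N1 is drawn as a double bond on the right. The product holds a five-membered ring.

As drawn, from left to right, this step is a 1,3-dipolar cycloaddition of a nitrile sulfide to an imine. This way round is computed here as a rival to the other one; whether partners of these two kinds take it in an experiment is not said here.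

Now your question divides into three others. How high is the saddle point? How far does the number move with the kind of energy? And how far does it move with the place from which we count?

We need a convention before any energy: barriers are counted from the separated molecules; unless something else is named they are given in electronic energy, in the gas phase, at ωB97M-V/def2-TZVP//B3LYP-D3(BJ)/def2-SVP. Bare electronic energy is the bottom rung of our ladder, and there the saddle point has an 18.9 kcal/mol barrier in electronic energy above the separated molecules at ωB97M-V/def2-TZVP//B3LYP-D3(BJ)/def2-SVP in the gas phase. The next rung brings a 20.0 kcal/mol barrier in electronic energy with zero-point energy above the separated molecules at ωB97M-V/def2-TZVP//B3LYP-D3(BJ)/def2-SVP in the gas phase. Then comes a 19.3 kcal/mol barrier in enthalpy above the separated molecules at ωB97M-V/def2-TZVP//B3LYP-D3(BJ)/def2-SVP in the gas phase. The step to free energy brings a 31.5 kcal/mol barrier in free energy (harmonic, 1 atm) above the separated molecules at ωB97M-V/def2-TZVP//B3LYP-D3(BJ)/def2-SVP in the gas phase.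

Soft vibrations can be handled in another way. The treatment of low modes after Grimme gives each vibration an entropy between that of a harmonic oscillator and that of a free rotor, closer to the rotor the softer the vibration, while zero-point energy and enthalpy stay harmonic. With this treatment the calculation arrives at a 31.7 kcal/mol barrier in free energy (low modes after Grimme, 1 atm) above the separated molecules at ωB97M-V/def2-TZVP//B3LYP-D3(BJ)/def2-SVP in the gas phase.

The standard state is the remaining rung. The harmonic treatment now gives a 29.6 kcal/mol barrier in free energy (harmonic, 1 M) above the separated molecules at ωB97M-V/def2-TZVP//B3LYP-D3(BJ)/def2-SVP in the gas phase. The treatment after Grimme gives a 29.8 kcal/mol barrier in free energy (low modes after Grimme, 1 M) above the separated molecules at ωB97M-V/def2-TZVP//B3LYP-D3(BJ)/def2-SVP in the gas phase.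

So far every count has started from the separated molecules. The two partners also form a complex, and that gives us a second zero. From there the saddle point has a 25.5 kcal/mol barrier in electronic energy above the complex of the two partners at ωB97M-V/def2-TZVP//B3LYP-D3(BJ)/def2-SVP in the gas phase. In free energy, the same zero gives a 29.9 kcal/mol barrier in free energy (harmonic, 1 M) above the complex of the two partners at ωB97M-V/def2-TZVP//B3LYP-D3(BJ)/def2-SVP in the gas phase. How far apart do the two zeros lie? Counted from the complex of the two partners the barrier in electronic energy at B3LYP-D3(BJ)/def2-SVP in the gas phase is 8.4 kcal/mol higher than counted from the separated molecules. Keep basis-set superposition in mind: with a double-zeta basis, partners that sit close use each other's basis functions, so the complex and the saddle point both come out a few kcal/mol too low relative to the separated molecules.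

Where does the step lead? The path has a -18.0 kcal/mol reaction energy in electronic energy between the minima at the two ends of the path at B3LYP-D3(BJ)/def2-SVP in the gas phase. It also has a -28.6 kcal/mol reaction energy in electronic energy between the minima at the two ends of the path at ωB97M-V/def2-TZVP//B3LYP-D3(BJ)/def2-SVP in the gas phase.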